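`c1ccc([C:2]2=[CH:7][C@H:6]3O[C@@H:8]2[CH:1]=[CH:3]3)nc1`

Notes to self. A pyridyl ring sits on C2 of the bicycle, bonded through the pyridine carbon next to nitrogen, and C1, C3, C6, C7 and C8 each carry one hydrogen. The step as drawn: `c1ccc([C:2]2=[CH:7][C@H:6]3O[C@@H:8]2[CH:1]=[CH:3]3)nc1>>o1[cH:8][cH:1][cH:3][cH:6]1.c1ccc([C:2]#[CH:7])nc1`. As drawn, from left to right, this step is a retro-Diels-Alder loss of an alkyne from a 7-oxanorbornadiene to a furan.

The left side is one molecule, `[CH:3]1=[CH:1][C@H:8]2O[C@@H:6]1[CH:7]=[C:2]2c1ccccn1`. C6 and C8 are its bridgeheads, linked by one oxygen atom and by two carbon bridges. One bridge is the C1-C3 alkene, with C1 bonded to C8 and C3 bonded to C6. The other is the C2-C7 alkene, with C2 bonded to C8 and C7 bonded to C6. The right side is two molecules. One is furan, `[cH:3]1[cH:1][cH:8]o[cH:6]1`, whose ring runs C8, C1, C3, C6 and closes through oxygen. The other is the terminal alkyne `[CH:7]#[C:2]c1ccccn1`, with the pyridyl ring on C2 and the hydrogen on C7. Two bonds break, C8-C2 and C6-C7, each joining a bridgehead to one end of the C2-C7 alkene. No new bond appears between atoms that were apart in the reactant. In the furan ring, C8-C1 and C3-C6 each rise to a double bond, and C1-C3 drops to a single bond. C7-C2 rises to a triple bond.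

Each reaction energy is taken between the separate, relaxed molecules of the two sides; all energies are electronic energies in the gas phase; both levels are run on one set of geometries, from B3LYP-D3(BJ)/def2-SVP. The reaction energy of this step is 16.3 kcal/mol at B3LYP-D3(BJ)/def2-SVP, 11.3 kcal/mol at B3LYP-D3(BJ)/def2-TZVP: a shift of -5.0 kcal/mol. Over 242 counted steps of this class, the median shift is -4.5 kcal/mol and eight of ten fall between -6.1 kcal/mol and -3.8 kcal/mol; this step is among those counted and lies inside that span. For a further step in this class, the reaction energy at B3LYP-D3(BJ)/def2-TZVP is estimated as the one at B3LYP-D3(BJ)/def2-SVP less 4.5 kcal/mol; 1.6 kcal/mol is the margin (how far that span reaches from its median); it is the shift's spread that the margin measures: how near either level comes to the true value is another matter. Applied to this step, the rule turns 16.3 kcal/mol into 11.8 kcal/mol (less 4.5 kcal/mol); the calculation at B3LYP-D3(BJ)/def2-TZVP has 11.3 kcal/mol, 0.5 kcal/mol away, inside the margin.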